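Both reactions take apart the same bicyclic skeleton in the same way. Benzene leaves, and an alkene stays behind. In the cyanomethyl member the step is drawn as `N#CC[C@@H:6]1[CH2:3][C@H:8]2[CH:5]=[CH:1][C@@H:7]1[CH:9]=[CH:4]2>>N#CC[CH:6]=[CH2:3].[cH:8]1[cH:5][cH:1][cH:7][cH:9][cH:4]1`. C8-C3 breaks and C7-C6 breaks in the same step, and C6-C3 rises to a double bond. The atoms C8, C5, C1, C7, C9 and C4 end up as the benzene ring.

What is changed? Only the group on C6. The reactant `N#CC[C@@H:6]1[CH2:3][C@H:8]2[CH:5]=[CH:1][C@@H:7]1[CH:9]=[CH:4]2` carries a cyanomethyl group there, with a methylene carbon between C6 and the cyano group. The reactant `O=C([C@@H:6]1[CH2:3][C@H:8]2[CH:4]=[CH:9][C@@H:7]1[CH:1]=[CH:5]2)C(F)(F)F` carries a trifluoroacetyl group, with its carbonyl carbon bonded straight to C6. The change therefore sits on an atom that loses a bond, and C3, the neighbouring carbon, keeps its two hydrogens in both reactants.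

Three questions are open. How high is the barrier in each member? What happens at the two breaking bonds? And how is charge spread over the four carbons that lose a bond?

The barrier comes before the rest. Throughout, unless the sentence names something else, read every energy as electronic energy at ωB97M-V/def2-TZVP on geometries from B3LYP-D3(BJ)/def2-SVP in the gas phase and every barrier as measured from the reactant at its lowest located minimum. In the calculation, from the cyanomethyl member to the trifluoroacetyl member the barrier in electronic energy above the reactant at its lowest located minimum at ωB97M-V/def2-TZVP//B3LYP-D3(BJ)/def2-SVP in the gas phase goes down by 8.8 kcal/mol, from 35.6 kcal/mol to 26.8 kcal/mol. From the same structures, the barrier in electronic energy above the reactant at its lowest located minimum at B3LYP-D3(BJ)/def2-SVP in the gas phase for the cyanomethyl member, 28.6 kcal/mol, is higher than that for the trifluoroacetyl member, 18.2 kcal/mol.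

Next, the transition states. For what comes now, the bond orders are of Wiberg's kind, in the IAO basis and the charges are IAO charges, at B3LYP-D3(BJ)/def2-SVP. On their place along the path, the transition state is central in both members.

The bond at the changed carbon is the one to ask about next. How long is C7-C6 in each member? The optimised structures answer: C7-C6 at the transition state of the cyanomethyl member, 2.14 Å, is shorter than that bond at the transition state of the trifluoroacetyl member, 2.38 Å. And the other breaking bond? Here C8-C3 at the transition state of the trifluoroacetyl member, 1.81 Å, is shorter than that bond at the transition state of the cyanomethyl member, 2.06 Å.

How do the two bonds stand to each other within one member? In the calculation, C7-C6 and C8-C3 are about equally far along at the transition state of the cyanomethyl member. For the other member, at the transition state of the trifluoroacetyl member, C7-C6 is further along than C8-C3.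

What about the charges? On the carbon that holds the group, the charge on C6 at the transition state of the cyanomethyl member, -0.13 e, is more positive than that at the transition state of the trifluoroacetyl member, -0.21 e. On its neighbour, the charge on C3 at the transition state of the cyanomethyl member, -0.27 e, is more negative than that at the transition state of the trifluoroacetyl member, -0.23 e. At the ring carbons, the charge on C7 at the transition state of the trifluoroacetyl member, -0.09 e, is more positive than that at the transition state of the cyanomethyl member, -0.12 e, and the charge on C8 at the transition state of the cyanomethyl member, -0.10 e, and that at the transition state of the trifluoroacetyl member, -0.10 e, are about the same.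

Where does each step end, once benzene and the alkene have separated? Computed for the two sides, the reaction energy in electronic energy between the separate, relaxed molecules of the two sides at ωB97M-V/def2-TZVP//B3LYP-D3(BJ)/def2-SVP in the gas phase for the trifluoroacetyl member, -0.7 kcal/mol, is lower than that for the cyanomethyl member, 0.6 kcal/mol.

Does the C7-C6 distance at the transition state go along with the barrier here?

In this pair the lower barrier in electronic energy above the reactant at its lowest located minimum at ωB97M-V/def2-TZVP//B3LYP-D3(BJ)/def2-SVP in the gas phase goes with the longer C7-C6 distance at the transition state.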